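`O=S(=O)(C[C:1](c1cc2ccccc2o1)=[O:2])c1ccccc1.[RuH2:3]<-1<-2(<-[P](C(C)C)(C(C)C)CC[NH:4]2CC[P]1(C(C)C)C(C)C)<-[C-]#[O+]`

A: Both sides of this step keep the phenylsulfonyl group, the benzofuranyl ring, the whole pincer backbone and the second hydride on Ru3. `O=S(=O)(C[C:1](c1cc2ccccc2o1)=[O:2])c1ccccc1.[RuH2:3]<-1<-2(<-[P](C(C)C)(C(C)C)CC[NH:4]2CC[P]1(C(C)C)C(C)C)<-[C-]#[O+]>>O=S(=O)(C[C@H:1](c1cc2ccccc2o1)[O-:2])c1ccccc1.[RuH+:3]<-1<-2(<-[P](CC[NH:4]2CC[P]1(C(C)C)C(C)C)(C(C)C)C(C)C)<-[C-]#[O+]`

B: What happens here is the shift of a hydride from a pincer complex of ruthenium to a carbonyl group, as far as the ion pair.

A: On the organic partner, C1 carries O2, the benzofuranyl ring and a methylene attached to the sulfonyl group. In the complex, N4 bears H4 and is bonded to Ru3, and ethane bridges link N4 to the phosphorus atoms.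

B: A neural network potential named OrbMol v2 produced energies and coordinates.

A: What sits on the metal, and which hydrogen travels to the carbonyl carbon?

B: At the start Ru3 holds carbon monoxide and an amine pincer with two diisopropylphosphino arms. As the drawing has it, C1-H3 forms while Ru3-H3 breaks.

A: How do the two drawn molecules sit in the reactant form?

B: At the start the two molecules form one complex. Bond lengths at the start and the end are left out, as too few were checked.

A: How far has H3 travelled between Ru3 and C1 at the saddle?

B: At the transition state C1-H3 measures 1.60 Å, and Ru3-H3 stands at 1.80 Å at the saddle point. O2-C1 is 1.25 Å in the transition structure, and the angle Ru3-H3-C1 is 139° at the saddle point.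

A: What are H4 and O2 doing at that point, and where is N4?

B: N4-H4 measures 1.02 Å at the saddle, and at the transition state O2···H4 reads 2.08 Å. The angle N4-H4-O2 is 139° at the saddle point. At the transition state Ru3-N4 is 2.19 Å.

A: In the product form, what contact remains between H3 and Ru3, and where has H4 ended up?

B: At the end H3 still bridges to Ru3, though the drawing shows no bond. At the end H4 is still on N4 and holds O2, and the two ions lie together as a pair.

A: That leaves the energies. What stands behind them?

B: OrbMol v2 aims to copy ωB97M-V/def2-TZVPD; a small network taught at this level on similar steps corrected the electronic energies.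

A: What does the hydride have to climb?

B: The measure is gas-phase electronic energy, from the starting minimum. The step meets an activation barrier of 7.9 kcal/mol. The start is one located arrangement of the partners, in one conformer, which need not be the lowest.

A: And where does it land?

B: The step ends 3.5 kcal/mol above its start, which leaves an activation barrier of 4.4 kcal/mol for the way back. Electronic energies include no zero-point energy, while a hydrogen moves in this step. Just this step of the cycle was calculated.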